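The bonds to be made and broken in `C[C@@H:4](c1ncco1)[OH:1].C/[CH:7]=[N:2]/C>>C[C:4](c1ncco1)=[O:1].C[CH2:7][NH:2]C` are four: H4-C7 and H1-N2 form, H4-C4 and O1-H1 break. The step drawn here, read from left to right, is an uncatalysed transfer of two hydrogens from an alcohol to an imine. The alcohol `C[C@H:4]([OH:1])c1ncco1` is a secondary one: its stereocentre C4 carries a methyl group, the hydrogen H4, the hydroxyl oxygen O1 with its hydrogen H1, and a five-membered oxazole ring, attached through the ring carbon that lies between the ring nitrogen and the ring oxygen. The imine `C/[CH:7]=[N:2]/C` has C7 doubly bonded to N2; C7 carries a methyl group and one hydrogen, and N2 carries a methyl group. In the ketone `C[C:4](=[O:1])c1ncco1`, C4-O1 rises to a double bond, and the three substituents of C4 are the methyl group, the oxazole ring and O1. In the amine `C[CH2:7][NH:2]C`, C7-N2 drops to a single bond: C7 now bears the former H4 beside its original hydrogen, which makes it the methylene carbon of an ethyl group on N2, and N2 bears the former H1 beside its methyl group. Barriers from the separated molecules, in electronic energy, in the gas phase, on geometries optimised at B3LYP-D3(BJ)/def2-SVP. 18.4 kcal/mol at B3LYP-D3(BJ)/def2-SVP, 23.7 kcal/mol at B3LYP-D3(BJ)/def2-TZVP: this step's barrier moves by +5.3 kcal/mol between the two. For that change the class's median is +5.8 kcal/mol over 92 steps computed alike; eight of ten lie between +5.0 kcal/mol and +6.7 kcal/mol; this step lies inside that span. For a next step of this class computed alike, add the class's median to its barrier at B3LYP-D3(BJ)/def2-SVP and allow 0.9 kcal/mol either way for the barrier at B3LYP-D3(BJ)/def2-TZVP: in the class itself that held for eight of ten or more of the steps. If nothing is added, this step's barrier at B3LYP-D3(BJ)/def2-SVP is 5.3 kcal/mol off the one at B3LYP-D3(BJ)/def2-TZVP; the class's median added gives a sum of 24.2 kcal/mol, 0.5 kcal/mol away: within the allowance. This step is one of the 92 steps counted.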